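The bonds to make and break in `C[SiH2:5][CH2:3]/[CH:6]=[CH:7]/C1OCCO1>>C[SiH2:5][C@H:7](C1OCCO1)[CH:6]=[CH2:3]` are two: Si5-C7 forms and Si5-C3 breaks. The starting material is a small silane with an alkene in its carbon chain. Its silicon, Si5, carries one methyl group and two hydrogens, and it is tied to the methylene carbon C3. C3 is joined to C6, and C6 and C7 share a trans double bond, with one hydrogen on each of these two alkene carbons. C7 also carries an acetal group. That group is a ring of five atoms, three carbons and two oxygens, and the carbon between the two oxygens is the one attached to the chain. The carbon chain rewrites its double bond in the same step: C3-C6 rises to a double bond and C6-C7 drops to a single bond. In the product, C3 is a terminal methylene carbon with no silicon on it, and C7 is a new stereocentre, drawn as one mirror form, bearing the silicon, the acetal group, a new vinyl group and one hydrogen.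

For this reaction's class there is a card (the numbers of one class's reactions, counted together), made from 51 reactions that we computed ourselves; as drawn, each is a 1,3-silyl shift of an allylsilane; they all start from an allylsilane with an (E) group at position 3 and one methyl group and two hydrogens on silicon. Energies are electronic energies at ωB97M-V/def2-TZVP//B3LYP-D3(BJ)/def2-SVP in the gas phase; a barrier counts from the minimum at the reactant end of the path. Half of the card's barriers lie under 47.5 kcal/mol, half over it; the middle eight tenths reach from 43.3 kcal/mol to 50.6 kcal/mol. The card's test on itself: each member is left out in turn and given the median of the others; the mean absolute error is 2.5 kcal/mol, and 53% of the estimates lie within two kcal/mol. Made without this reaction, the estimate is 47.4 kcal/mol. This reaction's calculated barrier is 48.6 kcal/mol. This barrier lies inside the span in which eight of ten of the card's barriers lie. The estimate stands 1.2 kcal/mol too low, which is smaller than the 2.5 kcal/mol that the card errs by on the mean. At the saddle point, Si5-C7 spans 2.32 Å to 2.39 Å over the card's middle eight tenths, is estimated at 2.36 Å and calculated at 2.37 Å; Si5-C3 spans 2.34 Å to 2.46 Å over the card's middle eight tenths, is estimated at 2.42 Å and calculated at 2.33 Å.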